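What barrier does this step have in two kinds of calculation on one set of geometries, where does it stand among steps of its class, and what do I allow for on a next one: `COC(=O)c1ccc([C:6](=[O:8])[SiH3:3])cc1>>COC(=O)c1ccc([C:6][O:8][SiH3:3])cc1`?

Let us start with the bonds. Si3-O8 has to be made and Si3-C6 has to be broken, and C6-O8 drops to a single bond. The step drawn here, read from left to right, is a 1,2-shift of silicon from carbon to oxygen in an acylsilane.

Now take the reactant piece by piece, as it is drawn. Its core is a benzene ring of six carbons, with two groups on opposite ring positions. One of them is a methyl ester group: its carbonyl carbon is bonded to the ring, and its single-bonded oxygen carries the methyl group. That group looks the same on both sides of the arrow, and none of its bonds stands among those that change.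

The other group is where the reaction happens. C6 is bonded to a ring carbon, double-bonded to O8 and single-bonded to Si3. Si3 carries three hydrogens, and C6 is its one neighbour other than hydrogen. O8 has C6 as its one neighbour.

The product has one new bond, Si3-O8. O8 now bears C6 and Si3. Si3 bears O8 and its three hydrogens. C6 now bears the ring carbon and O8 and nothing else, so it is drawn with two neighbours and no hydrogen. Reactant and product hold the same atoms, and neither structure shows a formal charge.

The geometries come from B3LYP-D3(BJ)/def2-SVP; the barriers, electronic energies in the gas phase, count from the reactant at its lowest located minimum. The barrier of this step: 34.2 kcal/mol at B3LYP/def2-SVP; 35.6 kcal/mol at B3LYP-D3(BJ)/def2-SVP; the move, +1.4 kcal/mol. Of its class 41 steps are computed alike: for them that move has a median of +1.4 kcal/mol, and eight of ten lie between +0.5 kcal/mol and +2.1 kcal/mol: this step lies inside that span. The barrier at B3LYP/def2-SVP with the class's median added came within 0.9 kcal/mol of the barrier at B3LYP-D3(BJ)/def2-SVP in eight of ten or more of these steps: allow for as much on a next step of the class. For this step too the sum came within the allowance: 35.6 kcal/mol, 0.0 kcal/mol from its barrier at B3LYP-D3(BJ)/def2-SVP; with nothing added the two barriers lie 1.4 kcal/mol apart; this step is one of the 41 steps counted.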